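What the forecaster could see was the drawing of the step, the bonds that change, the level and the medium; what it could not see was any number of the calculation. The step as drawn is `CN(C)c1ccc(/[CH:8]=[CH:5]/[CH2:7][O:9][C:1]#[N:6])cc1>>CN(C)c1ccc([C@H:8]([CH:5]=[CH2:7])[N:6]=[C:1]=[O:9])cc1`. As drawn, from left to right, this step is a [3,3]-sigmatropic rearrangement of an allylic cyanate or thiocyanate to an isocyanate or isothiocyanate.

Read the left side along the chain. A benzene ring carries a dimethylamino group at one position and, opposite it, C8. C8 is double-bonded to C5, C5 is joined to C7, and C7 is a methylene carbon bonded to O9. O9 carries C1, and C1 is triple-bonded to N6. On the right side, C8 bears the same ring, one hydrogen, N6 and C5, and C5 is double-bonded to a terminal C7. N6, C1 and O9 now stand in a row as an isocyanate group. Two bonds carry the step: N6-C8 forms and O9-C7 breaks. C5-C8 drops to a single bond and C7-C5 rises to a double bond. As drawn, C1-O9 rises to a double bond and N6-C1 goes from triple to double. At the transition state the reacting atoms form a ring of six atoms: O9, C7, C5, C8, N6 and C1.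

The forecaster reasoned that C8 would develop partial positive character and that the cyanate part would take partial negative charge. The forecaster thought that the strongly donating aryl ring on C8 would stabilise the transition state and loosen it. The forecaster argued that the isocyanate would be more stable than the cyanate and that this should lower the barrier further. For the geometry, the breaking carbon-oxygen bond was expected to be well stretched and the forming nitrogen-carbon bond was expected to stay longer. The forecaster argued that the benzylic carbon would resist close approach and that the polarisation should keep the nitrogen at a distance. The forecaster concluded that the aryl group would bring some asymmetry but no extreme, and that the transition state would be central.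

What follows is electronic energy at ωB97M-V/def2-TZVP on geometries from B3LYP-D3(BJ)/def2-SVP in the gas phase, with each barrier counted from the reactant at its lowest located minimum, wherever nothing else is named. The calculation locates a transition state with a single imaginary frequency of 182i cm-1. How high is it? The climb comes out as a 15.7 kcal/mol barrier in electronic energy above the reactant at its lowest located minimum at ωB97M-V/def2-TZVP//B3LYP-D3(BJ)/def2-SVP in the gas phase. The blind forecast of 19.0 kcal/mol for the barrier in electronic energy above the reactant at its lowest located minimum at ωB97M-V/def2-TZVP//B3LYP-D3(BJ)/def2-SVP in the gas phase proved 3.3 kcal/mol too high. Over the whole step the computed result is a reaction energy that comes to -22.8 kcal/mol in electronic energy between the reactant and the product, each at its lowest located minimum at ωB97M-V/def2-TZVP//B3LYP-D3(BJ)/def2-SVP in the gas phase.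

How far apart are the reacting atoms at the top? The cyanate starts with O9-C7 at 1.49 Å at the reactant end of the path. The optimised transition state has O9-C7 at 2.12 Å at the transition state. The forecast of 2.10 Å for O9-C7 proved 0.02 Å too short, which counts as a hit. The isocyanate carries N6-C8 at 1.45 Å at the product end of the path. The other end of the ring shows N6-C8 at 2.66 Å at the transition state. The forecast of 2.35 Å for N6-C8 proved 0.31 Å too short.

How far has each bond come? By bond order is meant the Wiberg bond order in the IAO basis, by charge the IAO charge, at B3LYP-D3(BJ)/def2-SVP. The structure at the top has O9-C7 with a bond order of 0.28 at the transition state and N6-C8 with a bond order of 0.11. O9-C7 has made 66% of its change in bond order. N6-C8 has made 11% of its change in bond order. The cyanate part of the ring has C1-O9 with a bond order of 1.50 and N6-C1 with a bond order of 2.42. The allyl part of the ring has C7-C5 with a bond order of 1.49 and C5-C8 with a bond order of 1.43. The motion across the barrier tells its own part of this. O9-C7 makes up 72% of the stretching of the two forming and breaking bonds in the imaginary mode. N6-C8 makes up 28% of the stretching of the two forming and breaking bonds in the imaginary mode. O9-C7 is further along than N6-C8 at the transition state, and the structure has a synchronicity of 0.29 at the transition state. On average the two forming and breaking bonds stand at 39% of their change in bond order at the transition state. As for the position of the transition state along the path, the blind forecast that the transition state would be central does not hold: this is an early transition state.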